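One bond has to be made and three have to be broken in `CC(C)(C)Oc1cc[c:8](-[c:2]2[n:5][o:4][c:3](=O)[o:6]2)s1>>CC(C)(C)Oc1cc[c:8]([N:5]=[C:2]=[O:6])s1.O=[C:3]=[O:4]`: C8-N5 forms, while C8-C2, N5-O4 and C3-O6 break. What does that demand of the structure? The reactant carries a five-membered ring. That ring has to open at two places, and the fragments are unequal: C3 and O4 leave as carbon dioxide, while N5, C2 and O6 remain as a chain on the thiophene ring. C8 trades C2 for N5 as its neighbour. C2-O6 rises to a double bond in the isocyanate, and O4-C3 rises to a double bond in carbon dioxide.

The step drawn here, read from left to right, is a loss of carbon dioxide from a dioxazolone to an isocyanate (the Lossen type).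

Three questions stand open for the bonds C8-N5, C8-C2, N5-O4 and C3-O6. How high is the barrier? From which starting point is it counted? Does its height depend on the level of theory?

Any number here needs its terms: unless something else is named, an energy here is an electronic energy at ωB97M-V/def2-TZVP on geometries from B3LYP-D3(BJ)/def2-SVP in the gas phase and a barrier is counted from the reactant at its lowest located minimum. The saddle point of this step stands at a barrier of 43.8 kcal/mol above the reactant at its lowest located minimum, in electronic energy at ωB97M-V/def2-TZVP//B3LYP-D3(BJ)/def2-SVP in the gas phase.

Is that figure the whole answer, though? A barrier is a difference, and a difference depends on both of its ends. The saddle point is one end, and the other has to be named. The path has an end of its own on the reactant side, a starting point in its own right. That starting point carries a barrier of 43.1 kcal/mol above the minimum at the reactant end of the path, in electronic energy at ωB97M-V/def2-TZVP//B3LYP-D3(BJ)/def2-SVP in the gas phase.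

Now hold the structures fixed and change the method: does the height stay where it was? The barrier in electronic energy above the reactant at its lowest located minimum in the gas phase, always with the saddle point and the minima on both sides as optimised at B3LYP-D3(BJ)/def2-SVP, comes to 39.2 kcal/mol at B3LYP-D3(BJ)/def2-SVP, 35.3 kcal/mol at B3LYP-D3(BJ)/def2-TZVP, 48.3 kcal/mol at M06-2X/def2-TZVP and 43.8 kcal/mol at ωB97M-V/def2-TZVP.

A shift needs a reference, and the natural reference is the level that produced the geometries. Going from B3LYP-D3(BJ)/def2-SVP to B3LYP-D3(BJ)/def2-TZVP//B3LYP-D3(BJ)/def2-SVP, in electronic energy in the gas phase, lowers the barrier, counted from the reactant at its lowest located minimum, by 3.9 kcal/mol. And the next level, against the same reference? Going from B3LYP-D3(BJ)/def2-SVP to M06-2X/def2-TZVP//B3LYP-D3(BJ)/def2-SVP, in electronic energy in the gas phase, raises the barrier, counted from the reactant at its lowest located minimum, by 9.1 kcal/mol.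

Where does the step lead, once the saddle point is passed?

The path has a reaction energy of -42.8 kcal/mol between the minima at the two ends of the path, in electronic energy at B3LYP-D3(BJ)/def2-SVP in the gas phase.

The step shows a reaction energy of -37.8 kcal/mol between the minima at the two ends of the path, in electronic energy at ωB97M-V/def2-TZVP//B3LYP-D3(BJ)/def2-SVP in the gas phase.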